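The reactant `N[C@@H:4]([CH:8]=O)C/[CH:9]=[CH:1]\O` carries three functional groups on a short carbon chain. C4 bears the amino group and the formyl carbon C8. One methylene group links C4 to C9. C9 is joined by a double bond to C1, and C1 bears the hydroxyl group. In the product `N[C@@H:4]1C[C@H:9]1[C@@H:1](O)[CH:8]=O` the formyl carbon sits on C1, next to the hydroxyl group, and C4, the methylene carbon and C9 make up a three-membered ring that still carries the amino group. With labels the step reads `N[C@H:4](C/[CH:9]=[CH:1]\O)[CH:8]=O>>N[C@@H:4]1C[C@H:9]1[C@@H:1](O)[CH:8]=O`. Two bonds form: C4-C9 closes the small ring, and C8-C1 is the new bond to the formyl carbon. One bond breaks: C4-C8 is lost. The link C1-C9 drops to a single bond. At the transition state the reacting atoms C1, C9, C4 and C8 form a ring of four atoms.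

From the structures alone a forecaster expected the bonds to change unevenly. The forecaster mistook C1 for the nucleophilic carbon, which in this enol is C9, reasoning that the hydroxyl group pushes electron density toward C1 and that the formyl carbon is the natural partner for it. It reasoned that the bond from C1 to the formyl carbon would therefore form at the start, and that the old bond from C4 to the formyl carbon would lengthen only afterwards. The forecaster pictured the amino group supporting C4 until C9 could close the ring. The path was expected to pass over a single saddle point but in two recognisable stages, bond formation and then cleavage with ring closure. For the height of the barrier the forecaster argued that a sigma bond is broken, a small ring is built and charge is separated with nothing around to help, so that heating should be required. The forecaster thought that forming and breaking bonds would both be partly developed at the saddle point, so that it should lie in the middle of the path.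

Two conventions come ahead of the numbers: the level is B3LYP-D3(BJ)/def2-SVP in the gas phase and the energies are given in electronic energy, unless something else is named; a barrier is counted from the minimum at the reactant end of the path. In addition, bond orders are Wiberg bond orders in the IAO basis. The place to look on the way up is the formyl carbon, which stands between its old partner C4 and its new partner C1: at 25% of the stretch of the path in which the bonds change the electronic energy at B3LYP-D3(BJ)/def2-SVP in the gas phase is 59.1 kcal/mol above the minimum at the reactant end of the path, with C4-C9 at 2.14 Å (bond order 0.05), C8-C1 at 1.96 Å (0.28), C4-C8 at 1.81 Å (0.73). As for the top of the path, the transition state comes at 40% of the stretch of the path in which the bonds change. The calculation finds there a barrier in electronic energy above the minimum at the reactant end of the path at B3LYP-D3(BJ)/def2-SVP in the gas phase that comes to 71.6 kcal/mol. A single-point energy on the same geometries yields a barrier in electronic energy above the minimum at the reactant end of the path at ωB97M-V/def2-TZVP//B3LYP-D3(BJ)/def2-SVP in the gas phase that comes to 71.7 kcal/mol. Concerning that height, the blind forecast of 38.0 kcal/mol for the barrier in electronic energy above the minimum at the reactant end of the path at B3LYP-D3(BJ)/def2-SVP in the gas phase came out 33.6 kcal/mol too low. The blind forecast that the transition state would be central holds: judged by how far the bond changes have come, the transition state is central.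

On the product side the thing to look at is the distance between C4 and C9, beside the two bonds of the formyl carbon: at 76% of the stretch of the path in which the bonds change the electronic energy at B3LYP-D3(BJ)/def2-SVP in the gas phase is 46.9 kcal/mol above the minimum at the reactant end of the path, with C4-C9 at 1.95 Å (bond order 0.60), C8-C1 at 1.52 Å (0.92), C4-C8 at 2.47 Å (0.10). As for the sequence of the two forming bonds, along the path C8-C1 changes before C4-C9. For the migrating formyl carbon itself, the blind forecast that C8-C1 would change before C4-C8 along the path stays open: the calculation does not settle it. On the number of stages: the forecast that the path would run in two stages does not hold: along the path the bonds change in one stage.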